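Both sides of this step carry the same aromatic five-membered ring, with its oxygen and nitrogen bonded to each other, and the same pair of methoxyphenyl groups on neighbouring ring carbons, each methoxy group sitting opposite the ring junction of its benzene ring: `[RhH:5]<-1(<-[CH2:4]=[CH:1]1c1c(c(no1)-c1ccc(OC)cc1)-c1ccc(OC)cc1)(<-[C-]#[O+])(<-[P:2](C1CCCCC1)(C1CCCCC1)C1CCCCC1)<-[C-]#[O+]>>[Rh:5]([C@H:1](c1onc(-c2ccc(cc2)OC)c1-c1ccc(cc1)OC)[CH3:4])(<-[P:2](C1CCCCC1)(C1CCCCC1)C1CCCCC1)(<-[C-]#[O+])<-[C-]#[O+]`. C1 hangs on the ring carbon next to the oxygen and stays there throughout. A neural network potential named OrbMol v2 gave both energies and geometries. The start is read at the metal first, where C1, C4 and H5 are all attached to Rh5. An arrow in the drawing marks a ligand atom that lends electrons to the metal, and neighbouring carbons with arrows are held side-on as one unit. In the starting complex Rh5 bears tricyclohexylphosphine and two carbon monoxide ligands. Each cyclohexyl ring is bonded to P2 through a single carbon, and the carbonyl ligands are attached through carbon. The drawing shows an insertion of an alkene into a rhodium-hydrogen bond that gives the branched alkyl. In the drawing C4-H5 forms while Rh5-H5 and Rh5-C4 break. C1 stays on the metal and ends as a stereocentre bearing rhodium, hydrogen, the five-membered ring and the methyl group that C4 has become. The drawing leaves the geometry open. How does the alkene sit against the bond it enters? The alkene starts turned across the bond from Rh5 to H5 and must line up on the way. Does the path cover other placements of the ligands on Rh5? Forms with the ligands rearranged were not computed. The bond under attack comes first. Rh5-H5 is 1.55 Å in the first minimum and 1.61 Å at the saddle point. The phosphine stays attached to the metal. In the first minimum Rh5-P2 is 2.42 Å, at the saddle point 2.40 Å. The alkene carbons tell the other half. C1-C4 moves from 1.40 Å through 1.43 Å in the transition state to 1.54 Å. Each alkene carbon is then read against the metal. Rh5-C4 is 2.25 Å at the saddle, and Rh5-C1 measures 2.17 Å in the transition structure. The angle at the metal gives the opening for the hydrogen. The angle C1-Rh5-H5 is 75° in the transition structure. The new bond finishes the picture. C4-H5 runs from 1.59 Å at the transition state to 1.09 Å in the second minimum. What remains is the energy. OrbMol v2 imitates ωB97M-V/def2-TZVPD; a small network taught at this level on similar steps corrected its electronic energies. The scale needs a zero. The zero is the first minimum, in gas-phase electronic energy. The step costs a climb of 14.9 kcal/mol to the saddle point. The path began from one initial conformer. The end lies 12.4 kcal/mol below the start. Zero-point energy is left out of the electronic energies, while a hydrogen moves in this step.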